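Note to self: start with the drawing, `CC(C)/[CH:8]=[S+:2]/[O-:4].C/[CH:9]=[CH:6]/C(F)(F)F>>CC(C)[C@@H:8]1[S:2][O:4][C@H:6](C(F)(F)F)[C@H:9]1C`. The dipole `CC(C)/[CH:8]=[S+:2]/[O-:4]` carries an isopropyl group on C8, with a formal positive charge on S2 and a formal negative charge on O4. In the alkene `C/[CH:9]=[CH:6]/C(F)(F)F`, C9 holds a methyl group and C6 holds the trifluoromethyl group. C8-C9 and O4-C6 are the two bonds that form. C8-S2 and C9-C6 each drop to a single bond. The product has a ring of five atoms: C8, S2, O4, C6 and C9.

The other member has `C/[CH:9]=[CH:6]/C` as its alkene, with a methyl group on C6 and everything else the same. The varied group sits directly on C6, an atom that gains a bond.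

From the structures the forecaster reasoned that the trifluoromethyl group would pull down the empty orbital of the alkene. That should improve the interaction with the filled orbital of the dipole. It reasoned, probably mistakenly, that the inductive pull of the group would leave C6 electron-poor and ready for attack by the oxygen end; a trifluoromethyl group usually makes the far alkene carbon, here C9, the electrophilic one. The forecaster expected the trifluoromethyl member to have the lower barrier by a moderate margin.

The level is ωB97M-V/def2-TZVP//B3LYP-D3(BJ)/def2-SVP in the gas phase and the energies are given in electronic energy, unless something else is named; a barrier is counted from the separated molecules. On direction, the blind forecast that the trifluoromethyl member would have the lower barrier does not hold: the barrier in electronic energy above the separated molecules at ωB97M-V/def2-TZVP//B3LYP-D3(BJ)/def2-SVP in the gas phase for the methyl member, 19.2 kcal/mol, is lower than that for the trifluoromethyl member, 22.4 kcal/mol. From one member to the other, the barrier in electronic energy above the separated molecules at ωB97M-V/def2-TZVP//B3LYP-D3(BJ)/def2-SVP in the gas phase of the trifluoromethyl member lies 3.2 kcal/mol above that of the methyl member. The blind forecast of 3.0 kcal/mol for the gap by which the trifluoromethyl member would lie below the other, both barriers taken in electronic energy above the separated molecules at ωB97M-V/def2-TZVP//B3LYP-D3(BJ)/def2-SVP in the gas phase, came out 6.2 kcal/mol too large.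

Now the two transition states, one bond at a time. Bond orders are Wiberg bond orders in the IAO basis, at B3LYP-D3(BJ)/def2-SVP. O4-C6 closes onto the carbon that carries the varied group, and that is the bond to look at next. In the calculation, O4-C6 at the transition state of the trifluoromethyl member, 2.13 Å, is shorter than that bond at the transition state of the methyl member, 2.27 Å. C8-C9 is the other new bond, and its C9 end stands next to C6. The trifluoromethyl member shows 2.21 Å for C8-C9 and 2.13 Å for O4-C6 at the transition state of the trifluoromethyl member. The methyl member shows 2.19 Å for C8-C9 and 2.27 Å for O4-C6 at the transition state of the methyl member. For the pair as a whole, the two members are about the same in the C8-C9 distance and the mean share of their change in bond order that the two forming bonds have made, all at the transition state.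

On how evenly the two forming bonds move, the synchronicity at the transition state of the methyl member, 0.84, is smaller than that at the transition state of the trifluoromethyl member, 0.91. As for position along the path, the transition state is early in both members.

The step ends in the ring `CC(C)[C@@H]1SO[C@H](C(F)(F)F)[C@H]1C` for the trifluoromethyl member and `CC(C)[C@@H]1SO[C@H](C)[C@H]1C` for the methyl member. Between the two sides, the reaction energy in electronic energy between the separate, relaxed molecules of the two sides at ωB97M-V/def2-TZVP//B3LYP-D3(BJ)/def2-SVP in the gas phase for the methyl member, -37.9 kcal/mol, is lower than that for the trifluoromethyl member, -35.2 kcal/mol. The geometry level has its own pair of barriers: the barrier in electronic energy above the separated molecules at B3LYP-D3(BJ)/def2-SVP in the gas phase for the methyl member, 8.7 kcal/mol, is lower than that for the trifluoromethyl member, 10.5 kcal/mol.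

Which way does the barrier go with the O4-C6 distance at the transition state?

In this pair the lower barrier in electronic energy above the separated molecules at ωB97M-V/def2-TZVP//B3LYP-D3(BJ)/def2-SVP in the gas phase goes with the longer O4-C6 distance at the transition state.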